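What has to be made and what has to be given up in `CC/[CH:8]=[N+:2](/C)[O-:5].N#C/[CH:3]=[CH:1]/C#N>>CC[C@H:8]1[N:2](C)[O:5][C@H:1](C#N)[C@H:3]1C#N`? C8-C3 forms and O5-C1 forms: two new bonds, each joining one molecule to the other. Nothing is lost outright, yet C8-N2 drops to a single bond and C3-C1 drops to a single bond. Reading further, the molecule that holds C8 has a formal positive charge on N2 and a formal negative charge on O5, with an ethyl group on C8 and a methyl group on N2. In the other molecule, C1 and C3 each carry a cyano group. The product has a ring of five atoms: C8, N2, O5, C1 and C3.

The step drawn here, read from left to right, is a 1,3-dipolar cycloaddition of a nitrone to an alkene.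

What does a sceptic need to know before trusting any barrier for this step? To start with, where the structures come from. The saddle point and the minima on both sides were optimised at B3LYP-D3(BJ)/def2-SVP in the gas phase, and at that saddle point the reacting atoms form a ring of five atoms. Every other level here is a single point on those geometries. A barrier is always a barrier at some level, so two questions are open. What does B3LYP/def2-SVP do to the barrier? And what does B3LYP-D3(BJ)/def2-TZVP do to it?

What follows is electronic energy at B3LYP-D3(BJ)/def2-SVP in the gas phase, with each barrier counted from the separated molecules, wherever nothing else is named.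

For the first of the two levels, set against B3LYP-D3(BJ)/def2-SVP, B3LYP/def2-SVP//B3LYP-D3(BJ)/def2-SVP raises the barrier, counted from the separated molecules, by 9.4 kcal/mol; both barriers are in electronic energy in the gas phase. For the second, set against B3LYP-D3(BJ)/def2-SVP, B3LYP-D3(BJ)/def2-TZVP//B3LYP-D3(BJ)/def2-SVP raises the barrier, counted from the separated molecules, by 5.4 kcal/mol; both barriers are in electronic energy in the gas phase.

A shift is a difference, and a careful reader asks next for the barriers themselves. On the geometry's own level, the step needs a barrier of 2.7 kcal/mol at B3LYP-D3(BJ)/def2-SVP in the gas phase, in electronic energy, above the separated molecules. Next comes a barrier of 12.1 kcal/mol at B3LYP/def2-SVP//B3LYP-D3(BJ)/def2-SVP in the gas phase, in electronic energy, above the separated molecules. The third of the levels gives a barrier of 8.1 kcal/mol at B3LYP-D3(BJ)/def2-TZVP//B3LYP-D3(BJ)/def2-SVP in the gas phase, in electronic energy, above the separated molecules.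

How much energy lies between the two sides of the step? The same three levels speak to that, in the same order. For the step as drawn, the calculation returns a -23.8 kcal/mol reaction energy at B3LYP-D3(BJ)/def2-SVP in the gas phase, in electronic energy, between the separate, relaxed molecules of the two sides. Beside it stands a -15.4 kcal/mol reaction energy at B3LYP/def2-SVP//B3LYP-D3(BJ)/def2-SVP in the gas phase, in electronic energy, between the separate, relaxed molecules of the two sides. The third entry is a -17.1 kcal/mol reaction energy at B3LYP-D3(BJ)/def2-TZVP//B3LYP-D3(BJ)/def2-SVP in the gas phase, in electronic energy, between the separate, relaxed molecules of the two sides. Outside that comparison, ωB97M-V/def2-TZVP, which benchmarks usually find more accurate, gives this step a barrier of 7.2 kcal/mol and a reaction energy of -29.6 kcal/mol on the same geometries.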